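The same two molecules, the diene `C[c:9]1[cH:8][cH:1][c:5](C)o1` and the dienophile `COC[C:7](C)=[S:4]`, stand at the start of two rival paths, and these paths go by the names endo and exo. The reference group for these names is the methoxymethyl group on C7. The diene is a five-membered ring in which an oxygen atom links C5 and C9, each of which carries a methyl group, while C1 and C8 are the two inner carbons. The dienophile has a carbon-sulfur double bond between C7 and S4, and C7 also carries a methyl group. With labels on the reacting atoms, the endo path is drawn as `C[c:9]1o[c:5](C)[cH:1][cH:8]1.COC[C:7](C)=[S:4]>>COC[C@:7]1(C)[C@@:9]2(C)O[C@:5](C)([CH:1]=[CH:8]2)[S:4]1` and the exo path as `C[c:9]1o[c:5](C)[cH:1][cH:8]1.COC[C:7](C)=[S:4]>>COC[C@@:7]1(C)[C@@:9]2(C)O[C@:5](C)([CH:1]=[CH:8]2)[S:4]1`.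

The bonds that form carry the same labels on each path: C9-C7 and C5-S4, in the same step. C7-S4 drops to a single bond. C9-C8 drops to a single bond, C1-C5 drops to a single bond, and C8-C1 rises to a double bond. At the transition state of each path the reacting atoms form a ring of six atoms. The oxygen atom stays as a bridge between C5 and C9, and the new link through C7 and S4 spans those same two carbons. The drawn products are `COC[C@@:7]1(C)[S:4][C@@:5]2(C)[CH:1]=[CH:8][C@:9]1(C)O2` from the endo path and `COC[C@:7]1(C)[S:4][C@@:5]2(C)[CH:1]=[CH:8][C@:9]1(C)O2` from the exo path, with opposite configurations at C7.

The fork therefore leaves open a set of questions. How high is the barrier on each path, counted from the shared start? Which transition state lies lower, if either does? What separates the two saddle points in their bonding, and where do they stand along their paths?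

Energies now enter the account, and unless something else is named, barriers are counted from the separated molecules and given in electronic energy, in the gas phase, at ωB97M-V/def2-TZVP//B3LYP-D3(BJ)/def2-SVP. For the two saddle points, from the exo path to the endo path the barrier in electronic energy above the separated molecules at ωB97M-V/def2-TZVP//B3LYP-D3(BJ)/def2-SVP in the gas phase goes down by 1.1 kcal/mol, from 11.9 kcal/mol to 10.8 kcal/mol. With that gap in view, the endo path is favoured over the exo path, of the paths computed.

What separates the two transition states in their bonding? The bond orders are of Wiberg's kind, in the IAO basis, at B3LYP-D3(BJ)/def2-SVP. With bond orders read that way, the two paths are about the same in the mean share of their change in bond order that the two forming bonds have made, the share of its change in bond order that C9-C7 has made, the share of its change in bond order that C5-S4 has made and the synchronicity, all at the transition state. And the place of each saddle point along its path? The transition state is central in both paths.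

The two products can now be set beside each other: the reaction energy in electronic energy between the separate, relaxed molecules of the two sides at ωB97M-V/def2-TZVP//B3LYP-D3(BJ)/def2-SVP in the gas phase on the exo path, -14.4 kcal/mol, and that on the endo path, -15.0 kcal/mol, are about the same. A second pair of barrier values stands beside the first: the barrier in electronic energy above the separated molecules at B3LYP-D3(BJ)/def2-SVP in the gas phase on the exo path, 7.6 kcal/mol, and that on the endo path, 6.9 kcal/mol, are about the same.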